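The bonds that have to break in `O=[c:9]1[o:8][c:3](-c2ccc(C3CCCC3)cc2)[n:5][s:6]1>>O=[C:9]=[O:8].c1cc([C:3]#[N+:5][S-:6])ccc1C1CCCC1` are C3-O8 and S6-C9. The step drawn here, read from left to right, is a loss of carbon dioxide from a 1,3,4-oxathiazol-2-one to a nitrile sulfide. The reactant `O=[c:9]1[o:8][c:3](-c2ccc(C3CCCC3)cc2)[n:5][s:6]1` is a five-membered heterocycle whose ring atoms, in sequence, are C9, O8, C3, N5 and S6. C9 is a carbonyl carbon: it carries an exocyclic oxygen and is bonded within the ring to O8 on one side and to S6 on the other. O8 links C9 to C3. C3 carries the sole substituent of the heterocycle, a benzene ring, and is drawn with a double bond to N5. That benzene ring bears a cyclopentyl group para to C3, and neither of these two carbocycles holds a reacting atom. N5 has no substituent and is bonded to C3 and S6, while S6 has N5 and C9 as its two neighbours. C3-O8 and S6-C9 are ring bonds that share no atom, so cutting both divides the heterocycle into two fragments. One holds C9, its carbonyl oxygen and O8. The other holds C3, N5 and S6, with the nitrogen-sulfur bond and the bond from C3 to the benzene ring left in place. The fragment with C9 is carbon dioxide, `O=[C:9]=[O:8]`, where C9-O8 rises to a double bond and C9 bears two doubly bonded oxygens. The other fragment is the nitrile sulfide `[S-:6][N+:5]#[C:3]c1ccc(C2CCCC2)cc1`, where C3-N5 rises to a triple bond, N5 has a formal positive charge and the terminal S6 a formal negative charge. Geometries from B3LYP-D3(BJ)/def2-SVP; on them electronic energies in the gas phase, barriers from the reactant at its lowest located minimum. 33.4 kcal/mol at B3LYP-D3(BJ)/def2-SVP, 40.9 kcal/mol at ωB97M-V/def2-TZVP: this step's barrier moves by +7.5 kcal/mol between the two. Of its class 97 steps are computed alike: for them that move has a median of +7.5 kcal/mol, and eight of ten lie between +6.5 kcal/mol and +8.0 kcal/mol: this step lies inside that span. The barrier at B3LYP-D3(BJ)/def2-SVP with the class's median added came within 1.0 kcal/mol of the barrier at ωB97M-V/def2-TZVP in eight of ten or more of these steps: allow for as much on a next step of the class. On this step itself 33.4 kcal/mol with the median added gives 40.9 kcal/mol, 0.0 kcal/mol from the 40.9 kcal/mol at ωB97M-V/def2-TZVP: within that allowance.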